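Read off the drawing `CO[C:6](=[CH2:1])[O:5][CH2:9][C:4](C1CC1)=[CH2:8]`, the reacting atoms make one chain: C1, C6, O5, C9, C4, C8. C6 carries a methoxy group besides O5 and its double bond to the methylene C1. C4 carries a cyclopropyl ring and a double bond to the methylene C8. The two chain ends are both methylene carbons.

Which bonds must change to reach `CO[C:6]([CH2:1][CH2:8][C:4](C1CC1)=[CH2:9])=[O:5]`? C1-C8 forms and O5-C9 breaks. C6-O5 rises to a double bond, as does C9-C4. C1-C6 drops to a single bond, and so does C4-C8. At the transition state the reacting atoms form a ring of six atoms, a chair.

How high would one place the climb from the structures alone? The forecaster reasoned that the methoxy oxygen pushes electron density toward C1 and steadies positive charge growing at C6. It therefore expected a barrier below that of the same chain without the methoxy group. The cyclopropyl group was expected to do about as much for the alkene on either side, so that it should hardly move the barrier. For the reaction energy, the forecaster argued that a ketene acetal double bond and a carbon-oxygen single bond are traded for an ester carbonyl and a carbon-carbon single bond. It expected a strongly negative value.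

A convention is needed before any energy is named: the level is ωB97M-V/def2-TZVP//B3LYP-D3(BJ)/def2-SVP in the gas phase and the energies are given in electronic energy, unless something else is named; a barrier is counted from the reactant at its lowest located minimum. The saddle point then stands at a barrier of 25.0 kcal/mol in electronic energy above the reactant at its lowest located minimum at ωB97M-V/def2-TZVP//B3LYP-D3(BJ)/def2-SVP in the gas phase. On that height, the blind forecast of 24.0 kcal/mol for the barrier in electronic energy above the reactant at its lowest located minimum at ωB97M-V/def2-TZVP//B3LYP-D3(BJ)/def2-SVP in the gas phase lies 1.0 kcal/mol under the calculated value and counts as a hit.

What does the whole step release? The blind forecast of -28.0 kcal/mol for the reaction energy in electronic energy between the separate, relaxed molecules of the two sides at ωB97M-V/def2-TZVP//B3LYP-D3(BJ)/def2-SVP in the gas phase lies 9.0 kcal/mol over the calculated value.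

From where else can the climb be counted? The path itself ends in a minimum of its own, and from there the calculation gives a barrier of 21.9 kcal/mol in electronic energy above the minimum at the reactant end of the path at ωB97M-V/def2-TZVP//B3LYP-D3(BJ)/def2-SVP in the gas phase.

What does the kind of energy do to the count from the lowest minimum? With vibrations included, going from electronic energy to electronic energy with zero-point energy at B3LYP-D3(BJ)/def2-SVP in the gas phase lowers the barrier, counted from the reactant at its lowest located minimum, by 1.4 kcal/mol. One kind further, going from electronic energy to enthalpy at B3LYP-D3(BJ)/def2-SVP in the gas phase lowers the barrier, counted from the reactant at its lowest located minimum, by 1.7 kcal/mol. With harmonic entropy, going from electronic energy to free energy (harmonic, 1 atm) at B3LYP-D3(BJ)/def2-SVP in the gas phase moves the barrier, counted from the reactant at its lowest located minimum, by 0.4 kcal/mol, which counts as about the same.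

What is the treatment of low modes after Grimme? Each vibration's entropy is placed between that of a harmonic oscillator and that of a free rotor, closer to the rotor the softer the vibration, while zero-point energy and enthalpy stay harmonic.

With that treatment and the other standard state, the same saddle point has a barrier of 23.9 kcal/mol in free energy (low modes after Grimme, 1 M) above the reactant at its lowest located minimum at ωB97M-V/def2-TZVP//B3LYP-D3(BJ)/def2-SVP in the gas phase.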